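`C=CC[N:1]=[N+:3]=[N-:2].COC(=O)[C:7]#[C:9]C(F)(F)F`

Notes on this one, for when I come back to it. Start with who sits where. In the azide, N1 carries the allyl group, N3 is the central nitrogen with the formal plus charge, and N2 is the terminal nitrogen with the formal minus charge. In the alkyne, C7 carries the ester group, C9 carries the trifluoromethyl group, and the triple bond C7-C9 lies between them. The reaction as drawn: `C=CC[N:1]=[N+:3]=[N-:2].COC(=O)[C:7]#[C:9]C(F)(F)F>>C=CC[n:1]1[n:3][n:2][c:9](C(F)(F)F)[c:7]1C(=O)OC`.

As drawn, from left to right, this step is a 1,3-dipolar cycloaddition of an azide to an alkyne.

Two bonds form: N1-C7 and N2-C9. So the nitrogen with the allyl group ends up joined to the carbon with the ester group, and the terminal nitrogen ends up joined to the carbon with the trifluoromethyl group. The product is drawn with a five-membered ring of three nitrogens and two carbons. In that ring N3 stands between N1 and N2, the allyl group stays on N1, the ester group stays on C7, and the trifluoromethyl group stays on C9. The carbon-carbon double bond of the allyl group is drawn alike on both sides of the arrow.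

Now the path, with N1-C7 and N2-C9 as the two distances to watch. For the numbers: what follows is electronic energy at B3LYP-D3(BJ)/def2-SVP in the gas phase, with each barrier counted from the complex of the two partners, wherever nothing else is named. Also, by bond order is meant the Wiberg bond order in the IAO basis, by charge the IAO charge.

Watch N1 with C7 and N2 with C9: the point at 2% of the stretch of the path in which the bonds change has an electronic energy at B3LYP-D3(BJ)/def2-SVP in the gas phase of 10.3 kcal/mol above the complex of the two partners, with 2.48 Å for N1-C7 (bond order 0.07), 2.49 Å for N2-C9 (0.08).

Where does the transition state lie? 32% of the stretch of the path in which the bonds change lies before the transition state.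

What do N1-C7 and N2-C9 look like at that place on the path? The point at 32% of the stretch of the path in which the bonds change has an electronic energy at B3LYP-D3(BJ)/def2-SVP in the gas phase of 15.9 kcal/mol above the complex of the two partners, with 2.19 Å for N1-C7 (bond order 0.27), 2.13 Å for N2-C9 (0.31).

How high is the transition state? The calculation finds a barrier of 15.9 kcal/mol at B3LYP-D3(BJ)/def2-SVP in the gas phase, in electronic energy, above the complex of the two partners. Beside it stands a barrier of 18.7 kcal/mol at ωB97M-V/def2-TZVP//B3LYP-D3(BJ)/def2-SVP in the gas phase, in electronic energy, above the complex of the two partners.

How far have the bond changes come at the transition state? Judged by how far the bond changes have come at the transition state, 22% on average (under 40% early, over 60% late), the transition state is early; the per cent of the stretch says where it lies on the way, which is another measure.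

The path has a single stage.

Back to N1 with C7 and N2 with C9, now on the product side of the transition state: the point at 96% of the stretch of the path in which the bonds change has an electronic energy at B3LYP-D3(BJ)/def2-SVP in the gas phase of 46.8 kcal/mol below the complex of the two partners, with 1.45 Å for N1-C7 (bond order 1.17), 1.41 Å for N2-C9 (1.24).

The path goes on beyond the point at 96% of that stretch: the energy there is still 28.7 kcal/mol above the minimum at the product end of the path. The step has a -75.5 kcal/mol reaction energy at B3LYP-D3(BJ)/def2-SVP in the gas phase, in electronic energy, between the minima at the two ends of the path.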